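On first seeing the structures the forecaster reasoned that a carbonyl group would be the partner of the diene. The reaction as drawn is `O=C[C:4]([CH:8]=[CH2:2])=[CH2:1].c1cc(C[CH:3]=[O:7])ccn1>>O=C[C:4]1=[CH:8][CH2:2][C@H:3](Cc2ccncc2)[O:7][CH2:1]1`.

As drawn, from left to right, this step is a hetero-Diels-Alder reaction of a diene with a heterodienophile.

Partner A is `[CH2:2]=[CH:8][C:4](=[CH2:1])C=O`, which bears C1, C2, C4 and C8, and partner B is `[O:7]=[CH:3]Cc1ccncc1`, which bears C3 and O7.

Reading the drawing is the easy part. Partner A carries a formyl group on C4. C4 is doubly bonded to C1 and singly bonded to C8, and C8 is doubly bonded to C2. Partner B is an aldehyde: C3 is doubly bonded to O7, and a methylene links C3 to the pyridine ring. Two bonds form, C2-C3 and C1-O7, and they close a ring of six atoms in the product: C1, C4, C8, C2, C3 and O7. C8-C4 rises to a double bond, and C2-C8, C4-C1 and C3-O7 each drop to a single bond. The formyl group stays on C4 through all of this, and the methylene and the pyridine ring stay on C3.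

From these structures the forecaster reasoned that the formyl group on C4 would pull electron density out of the diene. It reasoned that C1 would be the end of the diene most depleted by that group. The forecaster expected the oxygen lone pair of partner B to attack C1, and it expected C3 to join C2 as the comparatively richer end. The forecaster argued that two bonds of such different character should form to very different extents. It expected C1-O7 to be considerably more advanced at the transition state. It expected C2-C3 to be still long there. The forecaster concluded that a ring only partly closed would make the transition state a central one. For the barrier, the forecaster reasoned that a neutral pair with no catalyst would count against an easy climb. It reasoned that good polarisation would count in favour, and that the diene should reach its reacting shape cheaply.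

Now the computed structure. In the calculation the transition state carries a single imaginary frequency of 523i cm-1. Its reacting atoms form a ring of six atoms, in the exo arrangement.

The carbon-carbon contact shows up as C2-C3 at 2.11 Å at the transition state. The forecast of 2.55 Å for C2-C3 was 0.44 Å too long.

The carbon-oxygen contact appears as C1-O7 at 1.97 Å. For this oxygen end, the forecast of 1.95 Å for C1-O7 was 0.02 Å too short, which counts as a hit.

Next come C2-C3 at 1.53 Å at the product end of the path and C1-O7 at 1.41 Å.

Lengths alone leave open how far the bonding has come, and for that a chemist wants bond orders. Here by bond order is meant the Wiberg bond order in the IAO basis, by charge the IAO charge, at B3LYP-D3(BJ)/def2-SVP. The bond order of C2-C3 at the transition state, 0.43, and that of C1-O7, 0.39, are about the same. The bonds of partner A are on the move as well, with C8-C4 with a bond order of 1.33 at the transition state, C2-C8 with a bond order of 1.47 and C4-C1 with a bond order of 1.39. The carbonyl group of partner B shows C3-O7 with a bond order of 1.45.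

How far along is that on the way to the product? C2-C3 has covered 43% of the way to its product bond order, and C1-O7 has covered 40% of the way to its product bond order. On average the two forming bonds stand at 41% of their change in bond order.

On the question of where the transition state stands, the blind forecast that the transition state would be central holds: this is a central transition state.

C2-C3 and C1-O7 are about equally far along at the transition state. The forecaster's expectation that C1-O7 would be considerably more advanced does not hold. Along the path C2-C3 and C1-O7 change together, and the path runs in one stage. Of the stretching of the two forming bonds in the imaginary mode, C2-C3 makes up 56%. Of the stretching of the two forming bonds in the imaginary mode, C1-O7 makes up 44%.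

Charge moves between the two molecules on the way up: partner A has given up 0.15 e of charge at the transition state, and partner B has taken up 0.15 e of charge at the transition state. The frontier orbitals are worth a look beside that. Partner A has the HOMO of partner A at -7.0 eV at B3LYP-D3(BJ)/def2-SVP and the LUMO of partner A at -2.2 eV at B3LYP-D3(BJ)/def2-SVP. Partner B has the HOMO of partner B at -6.9 eV at B3LYP-D3(BJ)/def2-SVP and the LUMO of partner B at -1.1 eV at B3LYP-D3(BJ)/def2-SVP. The gap from the HOMO of partner B to the LUMO of partner A at B3LYP-D3(BJ)/def2-SVP, 4.8 eV, is smaller than the gap from the HOMO of partner A to the LUMO of partner B at B3LYP-D3(BJ)/def2-SVP, 5.9 eV.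

Energy comes next. Unless the sentence names something else, read every energy as enthalpy at ωB97M-V/def2-TZVP on geometries from B3LYP-D3(BJ)/def2-SVP in the gas phase and every barrier as measured from the separated molecules.

Each partner pays to reach its geometry at the top of the path. The electronic distortion energy of partner A at B3LYP-D3(BJ)/def2-SVP in the gas phase, 22.9 kcal/mol, is larger than that of partner B, 13.2 kcal/mol. Once distorted, the two partners meet with an electronic interaction energy of -21.2 kcal/mol between the two distorted partners at the transition state at B3LYP-D3(BJ)/def2-SVP in the gas phase. The step as a whole comes with a -28.8 kcal/mol reaction energy at ωB97M-V/def2-TZVP//B3LYP-D3(BJ)/def2-SVP in the gas phase, in enthalpy, between the separate, relaxed molecules of the two sides.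

What remains is the climb itself. On the geometries optimised at B3LYP-D3(BJ)/def2-SVP, the saddle point's and those of the minima on both sides, the barrier in enthalpy above the separated molecules in the gas phase comes to 16.2 kcal/mol at B3LYP-D3(BJ)/def2-SVP, 14.2 kcal/mol at PBE0-D3(BJ)/def2-SVP, 21.3 kcal/mol at ωB97X-D/6-311+G(d,p), 22.7 kcal/mol at ωB97X-D/def2-TZVP and 21.9 kcal/mol at ωB97M-V/def2-TZVP. The blind forecast of 24.0 kcal/mol for the barrier in enthalpy above the separated molecules at ωB97M-V/def2-TZVP//B3LYP-D3(BJ)/def2-SVP in the gas phase was 2.1 kcal/mol too high.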